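`C[C:8]1=[N+:6]([O-:7])CCC1.C[N:1]=[CH2:4]`

What has to be made and broken at C8-N1, O7-C4, C8-N6 and N1-C4 in `C[C:8]1=[N+:6]([O-:7])CCC1.C[N:1]=[CH2:4]>>C[C@@:8]12CCC[N:6]1[O:7][CH2:4][N:1]2C`?

As drawn, from left to right, this step is a 1,3-dipolar cycloaddition of a nitrone to an imine.

Which molecules carry these atoms? The nitrone `C[C:8]1=[N+:6]([O-:7])CCC1` is a five-membered ring of N6, C8 and three methylene carbons. C8 bears a methyl group and is double-bonded to N6, which carries a positive formal charge and bears O7, with a negative formal charge. The imine `C[N:1]=[CH2:4]` is open-chain: N1 bears a methyl group and is double-bonded to C4, a methylene carbon.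

Which bonds change? Two bonds form: C8-N1 joins the methyl-bearing ring carbon to the imine nitrogen, and O7-C4 joins the nitrone oxygen to the methylene carbon of the imine. C8-N6 drops to a single bond, and N1-C4 drops to a single bond.

What is new in the product `C[C@@:8]12CCC[N:6]1[O:7][CH2:4][N:1]2C`? A new five-membered ring of C8, N1, C4, O7 and N6 shares the C8-N6 bond with the original ring. C8 is now a stereocentre bearing its methyl group, and N6 and O7 carry no formal charge.

Measured from the separated molecules, the two barriers share one level, B3LYP-D3(BJ)/def2-SVP, which also gave geometries and harmonic frequencies; each gas counts as ideal, 1 atm, 298.15 K; in this class two molecules meet at the saddle point.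

Zero-point energy, thermal enthalpy and entropy all change on the way up; the first two changes, and minus the temperature times the third, make the electronic barrier a free energy of activation.

For this step the calculation gives 12.1 kcal/mol in electronic energy and 27.8 kcal/mol in free energy: its correction is +15.7 kcal/mol.

+14.6 kcal/mol is the entropy term by itself: where two molecules moved and turned freely, one unit does so at the saddle point, and the rest has become vibration.

+15.0 kcal/mol is the median correction over 64 of the class's steps, and +14.4 kcal/mol to +15.8 kcal/mol holds four in five of them; the step told here lies inside that range.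

On a further step of the class add 15.0 kcal/mol to the electronic barrier and keep a margin of 0.8 kcal/mol: that held in at least four of five counted steps.

Tried on this step: 12.1 kcal/mol and 15.0 kcal/mol add up to 27.1 kcal/mol; the calculation gives 27.8 kcal/mol: 0.7 kcal/mol off, inside the margin. The transition state computed for this step is the exo one; the endo one lies lower in energy.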